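Start with what sits on the atoms that react. In `C/[CH:8]=[N+:2](/C)[O-:6]`, C8 carries a methyl group and a hydrogen, N2 carries the other methyl group and a formal positive charge, and O6 carries a formal negative charge. In `COC[C:9](C(F)F)=[O:3]`, the carbonyl carbon C9 carries a methoxymethyl group and a difluoromethyl group, and O3 is the oxygen double-bonded to it. So the reacting atoms are a chain of three, C8, N2 and O6, and a pair, C9 and O3. Here is the step as drawn: `C/[CH:8]=[N+:2](/C)[O-:6].COC[C:9](C(F)F)=[O:3]>>COC[C@:9]1(C(F)F)[O:6][N:2](C)[C@@H:8](C)[O:3]1`.

As drawn, from left to right, this step is a 1,3-dipolar cycloaddition of a nitrone to a carbonyl group.

Read the drawn product atom by atom and you can see what has to change. Two bonds form: C8-O3 and O6-C9. C8-N2 drops to a single bond, and O3-C9 drops to a single bond. N2 keeps its bonds to O6 and to C8, and O3 keeps its bond to C9, so the new ring runs C9, O6, N2, C8, O3 and back to C9. The drawn product has a five-membered ring. C9 now bears two oxygens, O3 and O6, beside its two carbon groups; C8 bears O3, N2, its methyl group and its hydrogen. The formal charges on N2 and O6 are gone from the drawn product. The transition state in the calculation is endo: the methoxymethyl group on C9 points to the side of N2, the dipole's middle atom.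

For the energies that come next, barriers are counted from the complex of the two partners; unless something else is named they are given in electronic energy, in the gas phase, at B3LYP-D3(BJ)/def2-SVP. Bond orders are Wiberg bond orders in the IAO basis.

Now follow the path from the reactant end. Keep your eye on the pair C8-O3 and O6-C9: 26% into the stretch of the path in which the bonds change, the electronic energy at B3LYP-D3(BJ)/def2-SVP in the gas phase stands at 6.4 kcal/mol above the complex of the two partners; C8-O3 is 2.39 Å long (bond order 0.08), O6-C9 is 2.08 Å long (0.23).

How high is the top of the climb? The climb comes out as a 14.4 kcal/mol barrier in electronic energy above the complex of the two partners at B3LYP-D3(BJ)/def2-SVP in the gas phase. Beside it stands a 13.4 kcal/mol barrier in electronic energy above the complex of the two partners at ωB97M-V/def2-TZVP//B3LYP-D3(BJ)/def2-SVP in the gas phase.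

Where does the transition state lie? The transition state lies at 61% of the stretch of the path in which the bonds change. How far have the two forming bonds come at that point? The two forming bonds have made 47% of their change in bond order at the transition state, on average: by that measure (under 40% early, over 60% late) it is central; where it lies on the way, in per cent of the stretch, is another measure. The path runs in one stage.

Now cross the top. Look again at C8-O3 and O6-C9: 96% into the stretch of the path in which the bonds change, the electronic energy at B3LYP-D3(BJ)/def2-SVP in the gas phase stands at 0.1 kcal/mol below the complex of the two partners; C8-O3 is 1.55 Å long (bond order 0.81), O6-C9 is 1.49 Å long (0.88). At 96% of that stretch the path is not yet at its end: the energy there lies 4.8 kcal/mol above the minimum at the product end of the path. The calculation gives a reaction energy of -4.9 kcal/mol in electronic energy between the minima at the two ends of the path at B3LYP-D3(BJ)/def2-SVP in the gas phase.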